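Let us write the step on the board: `C[C:7](C)([S@+:8](c1ccncc1)[CH2-:5])[CH3:3]>>c1cc([S:8][CH3:5])ccn1.C[C:7](C)=[CH2:3]`. The forecaster thought that the carbanion carbon C5 would serve as the molecule's own base.

Before we follow that thought, let us read the drawing slowly. C5 carries the formal negative charge and sits on S8, which carries the formal positive one. S8 also bears a pyridyl ring and the quaternary carbon C7 of a tert-butyl group. C3 is one of the methyl carbons on C7, and H3 is one of its hydrogens. H3-C5 forms, while H3-C3 and C7-S8 break. C3-C7 rises to a double bond, and C5 ends as the methyl carbon of the sulfide.

As drawn, from left to right, this step is an alpha',beta elimination of a free sulfonium ylide over five centres, the ylide carbon taking the beta hydrogen, giving an alkene and a sulfide.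

Now back to the forecaster's line of thought. The forecaster reasoned that a carbanion this basic should take H3 at small cost once the atoms reach the right geometry. The forecaster expected the tertiary carbon C7 to support a positive charge while C7-S8 stretches. The forecaster argued that S8 would gain relief from losing its formal positive charge. The pyridyl ring should make the sulfide a comfortable leaving fragment. The many equivalent hydrogens of the tert-butyl group should help by statistics. Against all this, the forecaster reasoned that the cyclic path would force a bent transfer of H3, and that this would keep the barrier from being very low. From that balance the forecaster concluded with a definite figure for the barrier. The forecaster pictured H3 roughly midway between C3 and C5. The forecaster expected C7-S8 to be clearly stretched, with carbocation-like character at C7. The transition state should then sit in the central region of the path.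

So we turn to the calculation, and we fix our terms as we do. Here the level is B3LYP-D3(BJ)/def2-TZVP//B3LYP-D3(BJ)/def2-SVP in the gas phase, energies are told in enthalpy and a barrier is measured from the minimum at the reactant end of the path, save where something else is named.

Take the two ends of the path first: the calculation has a reaction energy that comes to -38.3 kcal/mol in enthalpy between the minima at the two ends of the path at B3LYP-D3(BJ)/def2-TZVP//B3LYP-D3(BJ)/def2-SVP in the gas phase.

How high is the climb between them? On the geometries optimised at B3LYP-D3(BJ)/def2-SVP, the saddle point's and those of the minima on both sides, the barrier in enthalpy above the minimum at the reactant end of the path in the gas phase comes to 6.4 kcal/mol at B3LYP-D3(BJ)/def2-SVP, 16.1 kcal/mol at M06-2X/def2-TZVP, 8.5 kcal/mol at PBE0-D3(BJ)/def2-SVP, 15.8 kcal/mol at ωB97X-D/def2-TZVP and 9.9 kcal/mol at B3LYP-D3(BJ)/def2-TZVP. The blind forecast of 22.0 kcal/mol for the barrier in enthalpy above the minimum at the reactant end of the path at B3LYP-D3(BJ)/def2-TZVP//B3LYP-D3(BJ)/def2-SVP in the gas phase proved 12.1 kcal/mol too high.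

Let us go to the geometry of the saddle point, one bond at a time, and start with the bond that H3 leaves. The optimised structures have an H3-C3 distance of 1.10 Å at the reactant end of the path and an H3-C3 distance of 1.19 Å at the transition state. The forecast of 1.38 Å for H3-C3 proved 0.19 Å too long.

Now we move over to the sulfur. Here we read a C7-S8 distance of 1.93 Å at the reactant end of the path and a C7-S8 distance of 2.46 Å at the transition state. The forecast of 2.40 Å for C7-S8 proved 0.06 Å too short, which counts as a hit.

That leaves the new bond at C5. Its two values on the board are an H3-C5 distance of 1.79 Å and an H3-C5 distance of 1.10 Å at the product end of the path. H3-C5 at the transition state, 1.79 Å, is longer than H3-C3, 1.19 Å.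

Lengths alone give us only part of the story, so we add a second measure: the bond orders are of Wiberg's kind, in the IAO basis and the charges are IAO charges, at B3LYP-D3(BJ)/def2-SVP. On the sulfur we have a charge of 0.70 e on S8 at the reactant end of the path and a charge of 0.45 e on S8 at the transition state. On the ylide carbon we have a charge of -0.81 e on C5 at the reactant end of the path and a charge of -0.66 e on C5 at the transition state.

Now the bonds themselves. The saddle point carries a bond order of 0.22 for H3-C5, a bond order of 0.73 for H3-C3 and a bond order of 0.34 for C7-S8. The carbon pair of the alkene has a bond order of 1.20 for C3-C7.

How far has each bond come? H3-C5 has made 22% of its change in bond order, and H3-C3 has made 23% of its change in bond order. C7-S8 has made 56% of its change in bond order. At the transition state, C7-S8 is further along than H3-C3, and H3-C3 and H3-C5 are about equally far along at the transition state. The three forming and breaking bonds have made 34% of their change in bond order on average at the transition state. The blind forecast that the transition state would be central does not hold: the transition state is early.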